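`N#CC/[CH:3]=[S+:7]/[O-:1].COC(=O)C[C:6]#[CH:9]`

One group is swapped between these two alkynes: the (methoxycarbonyl)methyl group on C6 of `[CH:9]#[C:6]CC(=O)OC` gives way to the trifluoromethyl group on C6 of `C#CC(F)(F)F`. Everything else stays put, and the partner in both reactions is `N#CC/[CH:3]=[S+:7]/[O-:1]`, where C3 is double-bonded to a positively charged sulfur, S7, and S7 carries a negatively charged oxygen, O1. Drawn out, the (methoxycarbonyl)methyl reaction is `N#CC/[CH:3]=[S+:7]/[O-:1].COC(=O)C[C:6]#[CH:9]>>COC(=O)C[C:6]1=[CH:9][O:1][S:7][C@@H:3]1CC#N`, and the trifluoromethyl one is `N#CC/[CH:3]=[S+:7]/[O-:1].FC(F)(F)[C:6]#[CH:9]>>N#CC[C@@H:3]1[S:7][O:1][CH:9]=[C:6]1C(F)(F)F`. Two bonds form, C3-C6 and O1-C9, and the atoms C3, S7, O1, C9 and C6 close into a five-membered ring. C3-S7 drops to a single bond, and the C6-C9 triple bond ends as a double bond. The swapped group sits directly on C6, an atom that gains a bond, and C9, the other alkyne carbon, is its neighbour.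

As someone planning this reaction, I want three answers. What does the swap do to the barrier? Does it show up at C3-C6, the bond on the carbon that carries the group, or at O1-C9, one atom further off? And what happens to the charge on the two alkyne carbons?

For the energies, the level is ωB97M-V/def2-TZVP//B3LYP-D3(BJ)/def2-SVP in the gas phase, the energies are given in electronic energy and a barrier is counted from the separated molecules, unless something else is named. From the (methoxycarbonyl)methyl member to the trifluoromethyl member the barrier in electronic energy above the separated molecules at ωB97M-V/def2-TZVP//B3LYP-D3(BJ)/def2-SVP in the gas phase goes down by 2.5 kcal/mol, from 18.9 kcal/mol to 16.4 kcal/mol.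

Now each transition state in turn, starting with how far the two new bonds have come. By bond order is meant the Wiberg bond order in the IAO basis, by charge the IAO charge, at B3LYP-D3(BJ)/def2-SVP. Within each member the two new bonds can be compared directly: C3-C6 and O1-C9 are about equally far along at the transition state of the (methoxycarbonyl)methyl member, and C3-C6 and O1-C9 are about equally far along at the transition state of the trifluoromethyl member. As for the position along the path, the transition state is early in both members. Set side by side, the two members are about the same in the share of its change in bond order that C3-C6 has made, the share of its change in bond order that O1-C9 has made, the charge on C3 and the charge on O1, all at the transition state.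

What differs sits on the alkyne carbons. At the carbon carrying the swapped group, the charge on C6 at the transition state of the (methoxycarbonyl)methyl member, -0.08 e, is more positive than that at the transition state of the trifluoromethyl member, -0.16 e. At its neighbour, the charge on C9 at the transition state of the trifluoromethyl member, -0.06 e, is more positive than that at the transition state of the (methoxycarbonyl)methyl member, -0.11 e. Where the step ends comes next: the reaction energy in electronic energy between the separate, relaxed molecules of the two sides at ωB97M-V/def2-TZVP//B3LYP-D3(BJ)/def2-SVP in the gas phase for the (methoxycarbonyl)methyl member, -58.7 kcal/mol, is higher than that for the trifluoromethyl member, -62.8 kcal/mol.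

Does the charge on C9 go along with the barrier here?

In this pair the lower barrier in electronic energy above the separated molecules at ωB97M-V/def2-TZVP//B3LYP-D3(BJ)/def2-SVP in the gas phase goes with the less negative charge on C9 at the transition state.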